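`C/[N:7]=[C:3](C)/[CH:6]=[CH:4]\[O:1][SiH:5](C)C`

The forecaster thought at once of the conjugated chain between O1 and N7. I write the step down as drawn: `C/[N:7]=[C:3](C)/[CH:6]=[CH:4]\[O:1][SiH:5](C)C>>C[N:7](/[C:3](C)=[CH:6]\[CH:4]=[O:1])[SiH:5](C)C`. I read it atom by atom. O1 carries Si5 and sits on C4. C4 is doubly bonded to C6. C6 is attached to C3. C3 is doubly bonded to N7 and carries a methyl group. N7 carries a methyl group of its own. Si5 carries a hydrogen and two methyl groups. On the right of the arrow, Si5 stands on N7. O1 is a carbonyl oxygen on C4. I commit to the list of changes. O1-Si5 breaks. N7-Si5 forms. C3-C6 rises to a double bond, and so does C4-O1. N7-C3 drops to a single bond, and so does C6-C4.

The step drawn here, read from left to right, is a 1,5-shift of a silyl group from oxygen to nitrogen.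

I stay with the forecaster for a while. The forecaster assumed one concerted move of silicon between the two heteroatoms. It reasoned that silicon would accept a fifth ligand on the way. The forecaster pictured silicon as roughly trigonal bipyramidal at the top of the path. It expected O1 and N7 in the two apical positions. The hydrogen and the two methyl groups should be equatorial. Apical bonds to such a silicon should be stretched relative to normal single bonds. It reasoned that both partial bonds would therefore be fairly long. The forecaster expected the silicon-oxygen bond to start out shorter than the silicon-nitrogen bond would end. It guessed that the nitrogen-silicon distance would be the longer of the two at the top. It expected both to be of comparable extension. The forecaster reasoned that the loss of a strong silicon-oxygen bond would be compensated by the new carbonyl group. It thought that the loss of the imine would be compensated by the silicon-nitrogen bond and the enamine conjugation. Nothing strong should then push the transition state toward either end. The forecaster concluded that the transition state would be central. The forecaster judged the height of the barrier from the cyclic arrangement and the hypervalent silicon.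

Now I leave the structures and go to the calculation. I want the saddle point itself. It comes with a single imaginary frequency of 93i cm-1. Of the stretching of the two forming and breaking bonds in the imaginary mode, O1-Si5 makes up 60%.

I take the bond that breaks. The calculation starts it with O1-Si5 measuring 1.73 Å at the reactant end of the path. Next comes O1-Si5 measuring 1.93 Å at the transition state. The forecast of 1.95 Å for O1-Si5 was 0.02 Å too long, which counts as a hit.

Now the bond that forms. The optimised structure has N7-Si5 measuring 1.98 Å. The forecast of 2.10 Å for N7-Si5 was 0.12 Å too long, which counts as a hit. Next comes N7-Si5 measuring 1.83 Å at the product end of the path.

How far have the bonds come? The charges are IAO charges and the bond orders are of Wiberg's kind, in the IAO basis, at B3LYP-D3(BJ)/def2-SVP. I begin with the two bonds to silicon. The computed values are N7-Si5 with a bond order of 0.54 at the transition state and O1-Si5 with a bond order of 0.43. I look along the chain in the same step. Its two inner bonds stand at C3-C6 with a bond order of 1.28 and C6-C4 with a bond order of 1.45. The two bonds at its ends stand at C4-O1 with a bond order of 1.39 and N7-C3 with a bond order of 1.52.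

I check the atoms that silicon touches. At O1 I set -0.53 e on O1 at the reactant end of the path beside -0.48 e on O1 at the transition state. Si5 is next, with 1.13 e on Si5 at the reactant end of the path beside 1.06 e on Si5 at the transition state. For N7 the pair is -0.29 e on N7 at the reactant end of the path and -0.30 e on N7 at the transition state.

I return to the two bonds to silicon and ask for their progress. N7-Si5 has made 64% of its change in bond order. O1-Si5 has made 44% of its change in bond order. The two forming and breaking bonds have made 54% of their change in bond order on average. The blind forecast that the transition state would be central holds: the saddle point is central.

One question remains, the height of the climb. Unless something else is named, an energy here is an electronic energy with zero-point energy at ωB97M-V/def2-TZVP on geometries from B3LYP-D3(BJ)/def2-SVP in the gas phase, and a barrier is counted from the reactant at its lowest located minimum. For this step the calculation gives a 9.8 kcal/mol barrier in electronic energy with zero-point energy above the reactant at its lowest located minimum at ωB97M-V/def2-TZVP//B3LYP-D3(BJ)/def2-SVP in the gas phase. The blind forecast of 25.0 kcal/mol for the barrier in electronic energy with zero-point energy above the reactant at its lowest located minimum at ωB97M-V/def2-TZVP//B3LYP-D3(BJ)/def2-SVP in the gas phase was 15.2 kcal/mol too high.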